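Notes to self on one step. The forecaster saw the two structures, which bonds change, the level and the medium, and it saw no number from the calculation: no energy, no length, no bond order.

The step as drawn: `COC[N:4]=[N+:3]=[N-:7].COC(=O)C[C:1](C)=[CH2:5]>>COC[N:4]1[N:3]=[N:7][C@@:1](C)(CC(=O)OC)[CH2:5]1`.

The step drawn here, read from left to right, is a 1,3-dipolar cycloaddition of an azide to an alkene.

Partner A is `COC[N:4]=[N+:3]=[N-:7]`, which bears N3, N4 and N7, and partner B is `[CH2:5]=[C:1](C)CC(=O)OC`, which bears C1 and C5.

Reading the drawing first. N4 carries the methoxymethyl group, N3 sits in the middle of the azide, and N7 is its terminal nitrogen. C5 is the methylene end of the double bond. C1 is the other alkene carbon, and it carries a methyl group and a methylene linked to the ester group. Two bonds form, N4-C5 and N7-C1, and the product holds a ring of five atoms: N4, N3, N7, C1 and C5. C5-C1 drops to a single bond, and so does N4-N3. The drawn product keeps a double bond between N3 and N7.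

The forecaster reasoned that the barrier would reflect the cost of bending the azide and pyramidalizing the alkene carbons. It judged the electronic match between this azide and this alkene to be weak. It reasoned that the methylene spacer would keep the ester group from lowering the barrier much. The methyl group on C1 was thought to help neither frontier orbital interaction strongly. From there the forecaster inferred a figure for the barrier above the complex of the two partners.

On the geometry, the forecaster reasoned that the bond to the less substituted C5 should be further advanced at the transition state. It expected the bond to the more substituted C1 to trail behind. It guessed a shorter N4-C5 and a longer N7-C1, with a figure for each. It assumed that both partners would be only partly distorted and that the forming bonds would still be short of their product lengths. It expected the pi systems to be perturbed by then. It concluded that the transition state would be central.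

Energies need a convention before anything else: unless the sentence names something else, read every energy as free energy (low modes after Grimme, 1 M) at ωB97M-V/def2-TZVP on geometries from B3LYP-D3(BJ)/def2-SVP in the gas phase and every barrier as measured from the complex of the two partners. The path has a saddle point with a single imaginary frequency of 375i cm-1, and along the path the bonds change in one stage.

Frontier orbitals come next. One side brings the HOMO of partner A at -7.3 eV at B3LYP-D3(BJ)/def2-SVP and the LUMO of partner A at -0.8 eV at B3LYP-D3(BJ)/def2-SVP. The other side brings the HOMO of partner B at -6.9 eV at B3LYP-D3(BJ)/def2-SVP and the LUMO of partner B at 0.2 eV at B3LYP-D3(BJ)/def2-SVP. The gap from the HOMO of partner A to the LUMO of partner B at B3LYP-D3(BJ)/def2-SVP, 7.5 eV, is larger than the gap from the HOMO of partner B to the LUMO of partner A at B3LYP-D3(BJ)/def2-SVP, 6.1 eV.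

The climb to the saddle point comes out as a 27.2 kcal/mol barrier above the complex of the two partners, in free energy (low modes after Grimme, 1 M) at ωB97M-V/def2-TZVP//B3LYP-D3(BJ)/def2-SVP in the gas phase. The blind forecast of 29.0 kcal/mol for the barrier in free energy (low modes after Grimme, 1 M) above the complex of the two partners at ωB97M-V/def2-TZVP//B3LYP-D3(BJ)/def2-SVP in the gas phase lies 1.8 kcal/mol over the calculated value and counts as a hit. Over the whole step the calculation puts a reaction energy of -22.2 kcal/mol between the minima at the two ends of the path, in free energy (low modes after Grimme, 1 M) at ωB97M-V/def2-TZVP//B3LYP-D3(BJ)/def2-SVP in the gas phase.

Now the geometry of the saddle point, one new bond at a time. The optimised structure has N4-C5 measuring 2.17 Å at the transition state. The forecast of 2.10 Å for N4-C5 is 0.07 Å shorter than the calculated value and counts as a hit. The other new bond appears as N7-C1 measuring 2.15 Å. The forecast of 2.45 Å for N7-C1 is 0.30 Å longer than the calculated value. For scale, the product ring has N4-C5 measuring 1.46 Å at the product end of the path and N7-C1 measuring 1.50 Å.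

The charges are IAO charges and the bond orders are of Wiberg's kind, in the IAO basis, at B3LYP-D3(BJ)/def2-SVP. The nitrogen end of N4-C5 carries a charge of -0.32 e on N4 at the reactant end of the path and then a charge of -0.23 e on N4 at the transition state. The carbon end carries a charge of -0.32 e on C5 at the reactant end of the path and then a charge of -0.25 e on C5 at the transition state.

How far have the two new bonds come? The computed structure has N4-C5 with a bond order of 0.33 and N7-C1 with a bond order of 0.34. Among the bonds that the partners bring stand N4-N3 with a bond order of 1.42, C5-C1 with a bond order of 1.53 and N3-N7 with a bond order of 2.09. N4-C5 stands at 33% of its change in bond order, and N7-C1 stands at 35% of its change in bond order. The two forming bonds have made 34% of their change in bond order on average, with a synchronicity of 0.97 at the transition state. The blind forecast that the transition state would be central does not hold: the transition state is early.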